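`C[Si](C)(C)C[SiH2:9][CH2:8]/[CH:4]=[CH:2]/C`

Two hydrogens and a trimethylsilylmethyl group sit on Si9 in the reaction `C[Si](C)(C)C[SiH2:9][CH2:8]/[CH:4]=[CH:2]/C>>C[Si](C)(C)C[SiH2:9][C@H:2](C)[CH:4]=[CH2:8]`, and the fourth substituent on this silicon is the methylene carbon C8. The trimethylsilylmethyl group is a methylene carbon that links Si9 to a second silicon bearing three methyl groups. C8 carries two hydrogens and is joined to C4, a vinylic carbon with one hydrogen. C4 is double-bonded to C2, which bears one hydrogen and a methyl group, and C8 and this methyl group are drawn trans across the double bond. The reactant is a silane whose unsaturated four-carbon chain is attached through its end carbon C8. Silicon migrates from one end of the three-carbon unit C8, C4, C2 to the other: Si9-C2 forms and Si9-C8 breaks in the same step. C4-C2 drops to a single bond, and C8-C4 rises to a double bond. In the product, C2 is a stereocentre bearing silicon, and C8 is a terminal methylene carbon with no bond to silicon.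

The numbers of 41 reactions of our own computing, each, as drawn, a 1,3-silyl shift of an allylsilane, stand together on a card (a summary in numbers, counted over reactions of one class) of this reaction's class; all of them start from an (E)-crotylsilane with two hydrogens and one further group on silicon, an allylsilane with an (E) group at position 3 and three hydrogens, or two methyl groups and one hydrogen on silicon, or an allylsilane with a (Z) group at position 3 and three hydrogens on silicon. Electronic energies throughout, at ωB97M-V/def2-TZVP//B3LYP-D3(BJ)/def2-SVP in the gas phase; barriers are measured from the minimum at the reactant end of the path. The card's barriers have a median of 48.6 kcal/mol; eight of ten lie between 42.7 kcal/mol and 51.5 kcal/mol. Tried on its own members, each left out in turn, the median of the others misses the calculated barrier by 2.6 kcal/mol on the mean; 54% of these estimates lie within two kcal/mol. This reaction's own estimate, made without it, is 48.6 kcal/mol. Computed, this reaction's barrier comes to 47.4 kcal/mol. That lies inside the span of the card's middle eight tenths. The estimate came out 1.2 kcal/mol too high, a miss smaller than the card's mean error of 2.6 kcal/mol. At the saddle point, the card has Si9-C2 between 2.31 Å and 2.41 Å in eight of ten reactions and estimates 2.35 Å; calculated: 2.33 Å; the card has Si9-C8 between 2.32 Å and 2.46 Å in eight of ten reactions and estimates 2.35 Å; calculated: 2.33 Å.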